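`C[O:3][CH2:4][N:9](N)[OH:5]`

The ring in which the bonds change has four members at the saddle point: O3, C4, N9 and O5. In the reactant `C[O:3][CH2:4][N:9](N)[OH:5]` the methylene carbon C4 stands between the methoxy oxygen O3 and the nitrogen N9, and N9 carries the hydroxyl oxygen O5 as well as an amino group. In the product `C[O:3][N:9](N)[CH2:4][OH:5]` the two oxygen substituents have changed places: the methoxy oxygen is attached to N9 and the hydroxyl oxygen to C4. The drawn structures fix what has to happen. C4-O3 breaks and N9-O5 breaks; N9-O3 forms and C4-O5 forms. The link between C4 and N9 is drawn single on both sides and is the diagonal of the ring across which the two oxygen atoms are exchanged. The amino group on N9 and the methyl group on O3 are carried along unchanged.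

Two bonds are given up and two bonds of the same kinds are made, which leaves two questions that the drawing cannot settle. How high does the saddle point of such an exchange lie above the reactant minimum? And how does the number depend on the level at which the energy is evaluated? The saddle point and the minima on either side of it were optimised at B3LYP-D3(BJ)/def2-SVP; every other level discussed is an energy evaluation on those structures. As to convention, what follows is electronic energy at B3LYP-D3(BJ)/def2-SVP in the gas phase wherever nothing else is named, with each barrier counted from the minimum at the reactant end of the path.

For the height of the exchange, on the geometries optimised at B3LYP-D3(BJ)/def2-SVP, the saddle point's and those of the minima on both sides, the barrier in electronic energy above the minimum at the reactant end of the path in the gas phase comes to 59.4 kcal/mol at B3LYP-D3(BJ)/def2-SVP, 59.9 kcal/mol at B3LYP/def2-SVP and 68.2 kcal/mol at M06-2X/def2-TZVP. The product minimum is placed by a reaction energy of 3.1 kcal/mol in electronic energy between the minima at the two ends of the path at B3LYP-D3(BJ)/def2-SVP in the gas phase.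

The level nearest in name comes next. For the barrier, in electronic energy in the gas phase, the change from B3LYP-D3(BJ)/def2-SVP to B3LYP/def2-SVP//B3LYP-D3(BJ)/def2-SVP moves the barrier, counted from the minimum at the reactant end of the path, by 0.5 kcal/mol, which counts as about the same. Between the two minima this evaluation yields a reaction energy of 3.4 kcal/mol in electronic energy between the minima at the two ends of the path at B3LYP/def2-SVP//B3LYP-D3(BJ)/def2-SVP in the gas phase.

The remaining level differs in name on both sides of the slash. What it shows for this one saddle point is limited to two statements. For the two minima it returns a reaction energy of 2.8 kcal/mol in electronic energy between the minima at the two ends of the path at M06-2X/def2-TZVP//B3LYP-D3(BJ)/def2-SVP in the gas phase. For the barrier, in electronic energy in the gas phase, the change from B3LYP-D3(BJ)/def2-SVP to M06-2X/def2-TZVP//B3LYP-D3(BJ)/def2-SVP raises the barrier, counted from the minimum at the reactant end of the path, by 8.8 kcal/mol.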